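`C/[CH:8]=[CH:5]/[OH:4].N[N:2]=[CH2:1]`

Student: How high is the barrier of this step, and how does the answer depend on the level at which I ask?

Tutor: Begin with the bonds, C1-H4 and C8-N2, the two new bonds that form, and O4-H4, which breaks. The reactants are `C/[CH:8]=[CH:5]/[OH:4]` and `N[N:2]=[CH2:1]`, and the product is `C[CH:8]([N:2](N)[CH3:1])[CH:5]=[O:4]`. Read the drawn structures. H4 sits on O4 in the enol and ends up on C1, the methylene carbon of the other molecule. N2, bonded to C1 by a double bond at the start, becomes attached to C8. Around these changes the drawn bonds adjust: C5-O4 rises to a double bond, C8-C5 drops to a single bond, and C1-N2 drops to a single bond. Now count the atoms that take part: C1, N2, C8, C5, O4 and H4. At the saddle point these reacting atoms form a ring of six atoms.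

The saddle point and the minima on both sides of it were optimised at B3LYP-D3(BJ)/def2-SVP in the gas phase; every other level named below is a single point on those same geometries. What does the climb cost there? What does the dispersion term contribute? What do the other levels give on the same structures?

A convention is needed here: unless something else is named, an energy here is an electronic energy at B3LYP-D3(BJ)/def2-SVP in the gas phase, and a barrier is counted from the separated molecules. For the geometry's own level the calculation finds a 25.0 kcal/mol barrier in electronic energy above the separated molecules at B3LYP-D3(BJ)/def2-SVP in the gas phase.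

The nearest neighbour by name comes next. The result is a 30.2 kcal/mol barrier in electronic energy above the separated molecules at B3LYP/def2-SVP//B3LYP-D3(BJ)/def2-SVP in the gas phase. Set against each other, at B3LYP-D3(BJ)/def2-SVP, in electronic energy, the D3(BJ) dispersion term lowers the barrier, counted from the separated molecules, by 5.2 kcal/mol.

Next come the two levels with the other basis set. One of them yields a 38.7 kcal/mol barrier in electronic energy above the separated molecules at M06-2X/def2-TZVP//B3LYP-D3(BJ)/def2-SVP in the gas phase. Against the geometry's own level, in electronic energy in the gas phase, the change from B3LYP-D3(BJ)/def2-SVP to M06-2X/def2-TZVP//B3LYP-D3(BJ)/def2-SVP raises the barrier, counted from the separated molecules, by 13.7 kcal/mol.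

The remaining level returns a 38.0 kcal/mol barrier in electronic energy above the separated molecules at ωB97M-V/def2-TZVP//B3LYP-D3(BJ)/def2-SVP in the gas phase. Here, in electronic energy in the gas phase, the change from B3LYP-D3(BJ)/def2-SVP to ωB97M-V/def2-TZVP//B3LYP-D3(BJ)/def2-SVP raises the barrier, counted from the separated molecules, by 13.0 kcal/mol.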